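`CC(C)(C)/[C:8](=[CH:2]/[CH-:4][N+:5](C)=[CH2:1])[CH3:10]`

Groups first. On the left, C8 bears a tert-butyl group, the methyl carbon C10 with its hydrogen H10, and a double bond to C2, while N5 bears a methyl group, C4 and the methylene carbon C1. As drawn: `CC(C)(C)/[C:8](=[CH:2]/[CH-:4][N+:5](C)=[CH2:1])[CH3:10]>>CC(C)(C)[C:8](/[CH:2]=[CH:4]\[N:5](C)[CH3:1])=[CH2:10]`. The step drawn here, read from left to right, is a [1,6] shift of hydrogen from a methyl group, cis to the dipole on the far carbon of the vinyl group, to the methylene end of a vinyl azomethine ylide, giving an N-methyl-1-aminodiene. The reactant is an open-chain ylide: N5 has the formal positive charge and a double bond to C1, and C4, right next to it, has the formal negative charge and one hydrogen. C4 is joined by a single bond to C2, which also has one hydrogen. The product is a neutral diene with no formal charges: C10 is a terminal methylene, and N5 carries two methyl groups, one of them built on C1. The new bond is H10-C1, and the bond lost is H10-C10. H10 passes from C10 to C1, the two ends of the chain C10, C8, C2, C4, N5, C1. C1 has two hydrogens on the left and three on the right; C10 has three on the left and two on the right. N5-C1 drops to a single bond, and C8-C2 drops to a single bond. C10-C8 rises to a double bond, and C2-C4 rises to a double bond. In the diene, N5 sits on the end carbon C4, and the tert-butyl group sits on the inner carbon C8. Electronic energies in the gas phase are used throughout; reaction energies are differences between the reactant and the product, each at its lowest located minimum; both levels are run on one set of geometries, from B3LYP-D3(BJ)/def2-SVP. At M06-2X/def2-TZVP this step's reaction energy is -23.4 kcal/mol; at ωB97M-V/def2-TZVP it is -25.9 kcal/mol: the reaction energy shifts by -2.5 kcal/mol. Within the class, over 127 counted steps, shifts run from -2.6 kcal/mol to -1.0 kcal/mol in eight cases of ten, with a median of -1.7 kcal/mol; this step, one of those counted, lies inside that span. For a further step of this class, its reaction energy at M06-2X/def2-TZVP less 1.7 kcal/mol stands for the one at ωB97M-V/def2-TZVP, give or take 0.9 kcal/mol (how far that span reaches from its median); it is the shift's spread that the margin measures: how near either level comes to the true value is another matter; 0.9 kcal/mol of margin on a median of 1.7 kcal/mol is more than half: what carries to a further step is the direction of the shift more than its size. Applied to this step, the rule turns -23.4 kcal/mol into -25.1 kcal/mol (less 1.7 kcal/mol), where ωB97M-V/def2-TZVP gives -25.9 kcal/mol; the two values lie 0.8 kcal/mol apart, inside the margin; if the 1.7 kcal/mol is left out, the gap comes to 2.5 kcal/mol.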